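Student: In `C[C@H]1COC1=O`, which bonds move, in what sequence, and how high is the climb to `C=CC(O)=[O+][CH2-]`?

Tutor: Start with the drawing, and keep the labelled reaction beside you: `O1[C:8](=[O:5])[C@@H:4]([CH3:7])[CH2:9]1>>[O+](=[C:8]([OH:5])[CH:4]=[CH2:7])[CH2-:9]`. The reactant is a four-membered ring made of the ring oxygen, the carbonyl carbon C8, the carbon C4 and the methylene carbon C9. C8 carries the carbonyl oxygen O5 outside the ring. C4 carries the methyl carbon C7, and H7 is one of the hydrogens on C7. In the product the ring is open. C4-C9 breaks, so C9 remains held by the ring oxygen alone and is drawn with a formal negative charge next to a positively charged oxygen. C7-H7 breaks and O5-H7 forms, so the hydrogen ends on the former carbonyl oxygen. C7-C4 rises to a double bond, as does the bond between C8 and the ring oxygen, and C8-O5 drops to a single bond. The reacting atoms form a ring of seven atoms in the transition state.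

Before any number, here is what a forecaster who saw only these structures expected. The forecaster judged the product with its separated charges to be costly, so the transition state should lie late. The forecaster reasoned that opening the small ring at C4-C9 would be the natural first motion. It reasoned that the electron density left at C4 would then push H7 over to O5, so the hydrogen transfer should come second. The forecaster therefore pictured a single transition state on a path that would run in two stages. For the barrier, the forecaster argued that the ring opening would repay only part of the cost of the cleavage, and it expected a high value on that account.

Now walk along the path. Two conventions come beforehand: what follows is electronic energy at B3LYP-D3(BJ)/def2-SVP in the gas phase wherever nothing else is named, with each barrier counted from the minimum at the reactant end of the path, and charges are IAO charges and bond orders are Wiberg bond orders in the IAO basis.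

Where does the transition state lie? Look there at the hydrogen between C7 and O5, and at the gap between C4 and C9: 46% into the stretch of the path in which the bonds change, the electronic energy at B3LYP-D3(BJ)/def2-SVP in the gas phase stands at 94.6 kcal/mol above the minimum at the reactant end of the path; O5-H7 is 1.03 Å long (bond order 0.67), C4-C9 is 1.97 Å long (0.53), C7-H7 is 2.09 Å long (0.13). On its position, the blind forecast that the transition state would be late holds: judged by how far the bond changes have come, the transition state is late.

How do the three bonds share the path? For the hydrogen, along the path C7-H7 and O5-H7 change together. For the ring bond, along the path C4-C9 lags behind C7-H7. On the sequence, the blind forecast that C4-C9 would change before O5-H7 along the path does not hold: along the path O5-H7 changes before C4-C9. On the shape of the path, the forecast that the path would run in two stages does not hold: along the path the bonds change in one stage.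

How high is the climb? The calculation gives a barrier of 94.6 kcal/mol in electronic energy above the minimum at the reactant end of the path at B3LYP-D3(BJ)/def2-SVP in the gas phase. With the second functional on the same geometry it gives a barrier of 96.9 kcal/mol in electronic energy above the minimum at the reactant end of the path at ωB97M-V/def2-TZVP//B3LYP-D3(BJ)/def2-SVP in the gas phase. As for the height, the blind forecast of 70.0 kcal/mol for the barrier in electronic energy above the minimum at the reactant end of the path at B3LYP-D3(BJ)/def2-SVP in the gas phase came out 24.6 kcal/mol too low.

What remains is the product end of the stretch. Look at how the open chain holds C9 apart from C4, and at where H7 stands: 100% into the stretch of the path in which the bonds change, the electronic energy at B3LYP-D3(BJ)/def2-SVP in the gas phase stands at 84.1 kcal/mol above the minimum at the reactant end of the path; O5-H7 is 0.97 Å long (bond order 0.81), C4-C9 is 2.41 Å long (0.12), C7-H7 is 2.52 Å long (0.02).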